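`CC(C)(C)[n:6]1[n:5][cH:4][n:8][n:7]1>>CC(C)(C)[N-:6][N+:5]#[CH:4].[N:8]#[N:7]`

`COc1ccc(-[n:6]2[n:5][cH:4][n:8][n:7]2)cc1>>COc1ccc([N-:6][N+:5]#[CH:4])cc1.[N:8]#[N:7]`

The two reactions drawn here belong to one class: read from left to right, each is a loss of dinitrogen from a 2-substituted tetrazole to a nitrile imine.

The single change between the two structures lies on N6: the tert-butyl member carries a tert-butyl group there, and the 4-methoxyphenyl member a 4-methoxyphenyl group. Each reactant is a five-membered ring of four nitrogen atoms and one carbon atom, read around as N6, N5, C4, N8, N7, with a hydrogen on C4. The tert-butyl group is joined to N6 through its central carbon, which bears three methyl groups; the 4-methoxyphenyl group is joined through a carbon of its benzene ring, and its methoxy group stands para to that attachment. In both reactions two ring bonds break, C4-N8 and N6-N7, and no new bond forms between separate atoms. The changed group sits directly on N6, an atom that loses a bond, and its own link to N6 stays intact. Each reaction has two products. N7 and N8 leave as dinitrogen, drawn with a triple bond between them. N6, N5 and C4 remain linked as a chain, the nitrile imine, drawn with a negative formal charge on N6, a positive formal charge on N5, a triple bond from N5 to C4, and the hydrogen on C4.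

The zero of both barriers is the reactant at its lowest located minimum; gaps of 1.0 kcal/mol or less are left uncalled; the geometries come from B3LYP-D3(BJ)/def2-SVP for both levels; the kind of energy and the medium stay the same throughout: electronic energy, in the gas phase. The barriers at B3LYP-D3(BJ)/def2-SVP are 45.5 kcal/mol for the tert-butyl member and 41.2 kcal/mol for the 4-methoxyphenyl member; the 4-methoxyphenyl member's is the lower by 4.3 kcal/mol. At ωB97M-V/def2-TZVP, the tert-butyl member has a barrier of 52.2 kcal/mol and the 4-methoxyphenyl member one of 49.2 kcal/mol: the 4-methoxyphenyl member has the lower barrier, by 3.0 kcal/mol. With the change of level the tert-butyl member's barrier moves by +6.7 kcal/mol and the 4-methoxyphenyl member's by +8.0 kcal/mol; taken as the 4-methoxyphenyl member's barrier less the tert-butyl member's, the gap is -4.3 kcal/mol at B3LYP-D3(BJ)/def2-SVP and -3.0 kcal/mol at ωB97M-V/def2-TZVP, a move of 1.3 kcal/mol. For the 46 pairs counted in this class, which 46 reactions make up, barriers move by 7.6 kcal/mol in the median, gaps by 0.4 kcal/mol, each taken without its sign; in eight of ten pairs the gap moves by 1.1 kcal/mol at most; of the 30 pairs whose gap is called at B3LYP-D3(BJ)/def2-SVP, the order at ωB97M-V/def2-TZVP is the same in 26, the reverse in none and too close to call in 4; this pair is one of those counted. As for a further pair of this class, take the gap at B3LYP-D3(BJ)/def2-SVP as the estimate of the gap at ωB97M-V/def2-TZVP, usually to within 1.1 kcal/mol; against a gap's 0.4 kcal/mol, a barrier's own median move is 7.6 kcal/mol: twice as much or more; the 1.1 kcal/mol comes from the spread of the gaps' moves and says nothing of the error of either level. For this pair the gap's move is 1.3 kcal/mol: beyond the 1.1 kcal/mol that covers eight cases of ten; the 4-methoxyphenyl member has the lower barrier at B3LYP-D3(BJ)/def2-SVP and at ωB97M-V/def2-TZVP alike: the order holds.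

How often such an estimate holds was counted on some computed cases of the class; for further cases it may hold less often.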